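`COC(=O)C[N+:7]([B-:2](F)(F)[CH2:3][CH:4]=[CH2:1])=[CH2:8]>>COC(=O)C[N:7]([B:2](F)F)[CH2:8][CH2:1][CH:4]=[CH2:3]`

`F[B-:2](F)([CH2:3][CH:4]=[CH2:1])[N+:7](Cc1ccccc1)=[CH2:8]>>F[B:2](F)[N:7](Cc1ccccc1)[CH2:8][CH2:1][CH:4]=[CH2:3]`

The pair shown is made of two reactions of a single class: each time, from left to right as drawn, a transfer of the allyl group from boron to the imine carbon within the adduct of an allylborane with an imine, over a ring of six, giving an aminoborane.

The (methoxycarbonyl)methyl member and the benzyl member share one core. On the left-hand side of each, boron B2 carries two fluorines, an allyl chain bonded through C3 and running on to C4 and C1, and a bond to nitrogen N7. N7 is double-bonded to the methylene carbon C8, and the drawing puts a formal plus charge on N7 and a formal minus charge on B2. C1 is the terminal carbon of the double bond in the allyl chain.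

On the right-hand side of each stands an aminoborane with no formal charges. B2 keeps its two fluorines and its bond to N7, and it has lost the allyl chain. That chain now hangs from C8, and the carbons run from N7 through C8, C1 and C4 to C3.

The same changes apply to both members. C1-C8 is the new bond, and C3-B2 breaks. C1-C4 drops to a single bond, C4-C3 rises to a double bond, and N7-C8 drops to a single bond.

The one group that is changed is the group on N7, and it sits there on both sides of each reaction. N7 is itself an atom whose bond changes. In the (methoxycarbonyl)methyl member, a methylene links N7 to the ester group, which is further off. In the benzyl member, a methylene links N7 to a phenyl ring, also further off.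

Structures are not part of the comparison: reactants and products are those optimised at B3LYP-D3(BJ)/def2-SVP for both levels; the reaction energies compared are electronic ones, for the gas phase; two reaction energies within 1.0 kcal/mol of each other are too close to call; otherwise the more negative one is named as the lower; both reaction energies are defined alike: the difference between the reactant and the product, each at its lowest located minimum, with the left-hand side subtracted.

The (methoxycarbonyl)methyl member has a reaction energy of -26.0 kcal/mol at B3LYP/def2-SVP, the benzyl member one of -24.0 kcal/mol: a difference of 2.0 kcal/mol, and the (methoxycarbonyl)methyl member lies lower.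

At B3LYP-D3(BJ)/def2-SVP, -26.1 kcal/mol is computed as the reaction energy of the (methoxycarbonyl)methyl member, -23.0 kcal/mol as that of the benzyl member: a difference of 3.1 kcal/mol, and the (methoxycarbonyl)methyl member lies lower.

Run the benzyl member's reaction forwards and the (methoxycarbonyl)methyl member's backwards, on paper: the energy of that exchange is the benzyl member's reaction energy less the (methoxycarbonyl)methyl member's.

Putting B3LYP-D3(BJ)/def2-SVP in place of B3LYP/def2-SVP shifts the (methoxycarbonyl)methyl member's reaction energy by -0.1 kcal/mol and the benzyl member's by +1.0 kcal/mol; that takes the difference from +2.0 kcal/mol to +3.1 kcal/mol: a change of 1.1 kcal/mol.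

Within the class (182 counted pairs from 134 reactions), one reaction energy shifts by 0.6 kcal/mol and a pair's difference by 0.6 kcal/mol (median sizes); in eight pairs out of ten the difference changes by 1.5 kcal/mol at most; for the 123 pairs that can be ranked at B3LYP/def2-SVP, the ranking at B3LYP-D3(BJ)/def2-SVP is the same in 85, reversed in 3 and too close to call in 35; this pair is one of the pairs counted for the class.

For one more pair from the class, the difference at B3LYP-D3(BJ)/def2-SVP can be put equal to the one at B3LYP/def2-SVP, a rule that is off by 1.5 kcal/mol or less eight times out of ten; the lower member stays the lower in 85 of 123 pairs that can be ranked; in this class one reaction energy alone shifts no more than a difference changes: 0.6 kcal/mol against 0.6 kcal/mol in the median; the 1.5 kcal/mol reflects how the differences scatter, not how accurate either level is.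

In this pair the difference changes by 1.1 kcal/mol, within the rule's 1.5 kcal/mol; and the (methoxycarbonyl)methyl member keeps the lower reaction energy from B3LYP/def2-SVP to B3LYP-D3(BJ)/def2-SVP.

How often such an estimate holds was counted on some computed cases of the class; for further cases it may hold less often.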